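`[Pd+:3]<-1(<-[P:5](c2ccccc2)(c2ccccc2)CC[P:6]1(c1ccccc1)c1ccccc1)[CH2:2][CH2:4]c1cc(/C=C2/NC(NC2=O)=O)sc1`

Beside Pd3 on our whiteboard sit P5, P6 and C2, and C2 leads on to C4. That C4 carries H4 and a thiophene ring, and the ring holds, at a carbon beside its sulfur, an alkene link to a hydantoin ring. Here is the step: `[Pd+:3]<-1(<-[P:5](c2ccccc2)(c2ccccc2)CC[P:6]1(c1ccccc1)c1ccccc1)[CH2:2][CH2:4]c1cc(/C=C2/NC(NC2=O)=O)sc1>>[PdH+:3]<-1<-2(<-[P:6](c3ccccc3)(c3ccccc3)CC[P:5]2(c2ccccc2)c2ccccc2)<-[CH2:2]=[CH:4]1c1csc(/C=C2/NC(NC2=O)=O)c1`. The step is the loss of a beta hydrogen from a cationic palladium alkyl to the metal. The ligands of Pd3 at the start include bis(diphenylphosphino)ethane. Both energies and geometries were taken from OrbMol v2 (a neural network potential). Though it is not drawn, at the start H4 and C4 are already held by Pd3, an agostic contact. As drawn, Pd3-H4 forms, and C4-H4 breaks; C4 joins Pd3 as part of the bound alkene.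

The forecaster had the kind of step, the drawing and a short note on the start, and no number. It reasoned that the stretched C4-H4 bond already leaned on Pd3, so the hard work of bringing the hydrogen to the metal was done and only a short slide of H4 remained while C2 and C4 became a side-on olefin. It judged that the agostic donation would pass smoothly into a metal-hydride bond plus olefin donation, which left little bond breaking uncompensated and pointed to a small barrier. It then weighed the end: the hydride came to sit roughly opposite P6, a strong donor facing another strong donor, and the carbon-hydrogen bond was lost, and both penalised the product. Against that it set the cationic metal's good hold on the olefin, the link between the olefin at C4 and the thiophene ring, and the electron-accepting arylidene group that helped back-donation, with crowding near the phenyl groups on phosphorus trimming that help a little, and it put the hydride olefin complex slightly uphill. From a slightly uphill step it concluded that the saddle point was late, with Pd3-H4 almost a finished hydride distance, C4-H4 well stretched, and the last of the energy rise mostly olefin reorientation.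

We now put up what the calculation found. OrbMol v2 approximates ωB97M-V/def2-TZVPD; a small network taught at this level on like steps corrected the electronic energies. The whole is a singly charged cation, taken without a counterion. Barriers start from the first minimum, in gas-phase electronic energy. The computation yields a climb of 3.1 kcal/mol to the saddle point. One initial conformer underlies the barrier. For the barrier the forecast came to 5.0 kcal/mol, 1.9 kcal/mol too high. The step ends 2.6 kcal/mol below its start. On end minus start the forecaster gave 3.0 kcal/mol, which is 5.6 kcal/mol too high. Electronic energies include no zero-point energy, and a hydrogen moves in this step.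

We follow H4 first. C4-H4 passes from 1.18 Å in the starting form to 1.65 Å at the top of the barrier. The guess for C4-H4 at the saddle point, 1.50 Å, ended up 0.15 Å too short. At the top of the barrier Pd3-H4 is 1.60 Å, in the final form 1.57 Å. The forecast of 1.59 Å for Pd3-H4 at the transition state was 0.01 Å too short.

Then we write up the frame around the metal. Pd3-C4 is 2.32 Å in the starting form and 2.25 Å at the top of the barrier. Pd3-C2 is 2.04 Å in the starting form, 2.13 Å at the top of the barrier and 2.31 Å in the final form. C2-C4 goes from 1.50 Å in the starting form to 1.41 Å at the top of the barrier and to 1.36 Å in the final form. In the starting form Pd3-P5 is 2.35 Å, at the top of the barrier 2.30 Å, in the final form 2.25 Å. At the top of the barrier Pd3-P6 measures 2.32 Å; it is 2.24 Å in the starting form and 2.36 Å in the final form. On Pd3, C2 lies opposite P5 at the start and the former H4 opposite P6 at the end, and no rearranged form was calculated. Only this step of the cycle was computed.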